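In `FC(F)(F)/[CH:1]=[CH:8]/[CH:7]=[CH2:3].C=CC(=O)[CH:6]=[CH2:5]>>C=CC(=O)[C@H:6]1[C@@H:1](C(F)(F)F)[CH:8]=[CH:7][CH2:3][CH2:5]1` the bonds to be made are C3-C5 and C1-C6. As drawn, from left to right, this step is a Diels-Alder reaction. The left side holds two molecules. One, `[CH2:3]=[CH:7]/[CH:8]=[CH:1]/C(F)(F)F`, is an open-chain conjugated diene whose four chain carbons run C1, C8, C7, C3, with a trifluoromethyl group on C1 and a methylene end at C3. The other, `C=CC(=O)[CH:6]=[CH2:5]`, is divinyl ketone, a carbonyl group flanked by two vinyl groups. One of these vinyl groups is the reacting double bond C5-C6, with C5 as its methylene end and C6 attached to the carbonyl carbon. C3-C7, C8-C1 and C5-C6 each drop to a single bond, and C7-C8 rises to a double bond. No bond breaks as drawn. The right side holds one molecule, `C=CC(=O)[C@@H:6]1[CH2:5][CH2:3][CH:7]=[CH:8][C@@H:1]1C(F)(F)F`, whose six ring carbons run C6, C1, C8, C7, C3, C5 and back to C6. It is a cyclohexene with its ring double bond at C7-C8. C1 and C6 are neighbouring ring carbons, each with one hydrogen, and both are stereocentres as drawn. C1 bears the trifluoromethyl group, and C6 bears the carbonyl group, which carries the other vinyl group. C3 and C5 are methylene carbons of the ring. Reaction energies are differences between the separate, relaxed molecules of the two sides; electronic energies in the gas phase are used throughout; one set of geometries, optimised at B3LYP-D3(BJ)/def2-SVP, serves both levels. This step's reaction energy reads -45.3 kcal/mol at B3LYP-D3(BJ)/def2-SVP and -35.5 kcal/mol at B3LYP-D3(BJ)/def2-TZVP; the shift is +9.8 kcal/mol. Over 4,069 counted steps of this class, shifts run from +5.0 kcal/mol to +8.9 kcal/mol in eight cases of ten, with a median of +7.6 kcal/mol; among those counted, this step lies over that span. As to a further step of the class, its reaction energy at B3LYP-D3(BJ)/def2-SVP plus 7.6 kcal/mol stands for the one at B3LYP-D3(BJ)/def2-TZVP, usually to within 2.6 kcal/mol, as far as that span reaches from the median; it is the shift's spread that the margin measures: how near either level comes to the true value is another matter. For this step the rule yields -45.3 kcal/mol plus 7.6 kcal/mol, that is -37.7 kcal/mol, against -35.5 kcal/mol at B3LYP-D3(BJ)/def2-TZVP; the two values lie 2.2 kcal/mol apart, inside the margin; a step beyond the span's end nearer the median can still lie inside the margin, which is the span's longer side.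

How often such an estimate holds was counted on some computed cases of the class; for further cases it may hold less often.

B3LYP-D3(BJ)/def2-TZVP puts this step's reaction energy too high: on the same geometries ωB97M-V/def2-TZVP gives -45.6 kcal/mol.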